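The bonds to be made and broken are read from the labelled reaction `CC(=O)N(C)[C@]1(C)C[C@@H:1]2[CH:7]=[N:8][C@H:4]1[N:3]=[N:2]2>>CC(=O)N(C)[C@]1(C)C[CH:1]=[CH:7][N:8]=[CH:4]1.[N:2]#[N:3]`. Two bonds break, C1-N2 and N3-C4, and no pair of atoms that stands apart in the reactant becomes bonded in the products. The step drawn here, read from left to right, is a retro-Diels-Alder loss of dinitrogen from the bicyclic adduct of an azine and an alkene.

The reactant `CC(=O)N(C)[C@]1(C)C[C@@H:1]2[CH:7]=[N:8][C@H:4]1[N:3]=[N:2]2` is a bicycle with two bridgehead carbons, C1 and C4, joined by three bridges of two atoms each. One bridge consists of N2 and N3, joined by a double bond and carrying no substituent. The second consists of C7 and N8, also joined by a double bond, with one hydrogen on C7 and none on N8. The third is a saturated bridge of two unlabelled carbons: a methylene group attached to C1 and a quaternary carbon attached to C4. That quaternary carbon bears a methyl group and the nitrogen of a tertiary amide, and this amide nitrogen carries a methyl group and an acetyl group. Each bridgehead carries one hydrogen. The two breaking bonds thus differ in their surroundings as drawn: C1 stands next to the methylene group, and C4 stands next to the quaternary carbon with its methyl and amide groups.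

The products are dinitrogen, `[N:2]#[N:3]`, and `CC(=O)N(C)[C@@]1(C)[CH:4]=[N:8][CH:7]=[CH:1]C1`. The organic product keeps the methylene group, the quaternary carbon and its two substituents in a six-membered ring of five carbons and one nitrogen. With N2 and N3 released, N2-N3 rises to a triple bond. In the ring, C1-C7 rises to a double bond, C4-N8 rises to a double bond, and N8-C7 drops to a single bond. Read along the chain C1, C7, N8, C4, the reactant has its double bond in the middle, whereas the product has double bonds at both ends, joined by a single bond. C1, C7 and C4 each bear one hydrogen in the product. C1, C4 and the quaternary carbon are stereocentres in the reactant; in the product the quaternary carbon is the one stereocentre left, still attached to C4.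

A bond's progress is the share made of its change in Wiberg bond order from end to end of the path; the energies, electronic, in the gas phase, at B3LYP-D3(BJ)/def2-SVP, count from the minimum at the reactant end of the path. This step's barrier is 9.0 kcal/mol and its reaction energy -31.9 kcal/mol. At the saddle point C1-N2 measures 1.88 Å (bond order 0.53) and N3-C4 measures 1.81 Å (bond order 0.58). 41%: so far, on the mean, the two breaking bonds have come at the saddle point; over 376 steps of the class, computed alike, the median is 39%, and the middle eight tenths run from 36% to 42%: this step lies at the upper edge of that span, within a point of its end. Up to a reaction energy of -35.3 kcal/mol, their median, these steps make up the more downhill half, with saddle points at a median of 38%; the other half at 39%: within a point of each other: in this class the two halves do not part; this step is of the less downhill half. Three classes, computed alike and ordered by their median reaction energies, each with that median and, behind it, the median of how far the bonds have come at its saddle points: this step's class, 376 steps: -35.3 kcal/mol, 39%; a 1,3-dipolar cycloaddition of a nitrile sulfide to a carbonyl group, 66 steps: -23.5 kcal/mol, 32%; a [2+2] cycloreversion of a 4-alkylidene beta-lactone to two ketenes, 54 steps: +24.5 kcal/mol, 57%. On a next step of this step's class allow for 3 points to either side of the class's median: eight of ten or more of its steps lie within that. At the more reliable ωB97M-V/def2-TZVP the median reaction energy for the 1,3-dipolar cycloaddition of a nitrile sulfide to a carbonyl group would be about -36 kcal/mol in place of -23.5 kcal/mol.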